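`CO[C:9](C)=[C:7]=O.COC(=O)OC[CH:8]=[O:3]>>COC(=O)OC[C@@H:8]1[C@@:9](C)(OC)[C:7](=O)[O:3]1`

`CC[C:9](C)=[C:7]=O.COC(=O)OC[CH:8]=[O:3]>>CC[C@@:9]1(C)[C:7](=O)[O:3][C@@H:8]1COC(=O)OC`

As drawn, from left to right, either reaction is a [2+2] cycloaddition of a ketene with a carbonyl compound to a beta-lactone.

The aldehyde is the same in the methoxy member and the ethyl member: a two-carbon aldehyde whose carbon next to the carbonyl carries a methyl carbonate through oxygen. C8 is its carbonyl carbon and O3 its carbonyl oxygen. The ketene keeps its frame too: C7 is the central ketene carbon, double-bonded to its own oxygen and to C9, and C9 carries a methyl group in both members. The bond making is also shared. Two bonds form: C9-C8 joins the end carbon of the ketene to the aldehyde carbon, and C7-O3 joins the central ketene carbon to the aldehyde oxygen. No bond comes apart in the drawing; C9-C7 drops to a single bond, and C8-O3 drops to a single bond. The one change is the second group on C9, an atom that gains a bond: in the methoxy member it is a methoxy group, attached through oxygen, and in the ethyl member an ethyl group, attached through carbon. Each product is a four-membered lactone ring of three carbons and one oxygen. C7 is its carbonyl carbon, C8 carries the carbonate side chain, and C9 carries the methyl group and the methoxy or ethyl group.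

A barrier means, for both members, the height above the separated molecules; the kind of energy and the medium stay the same throughout: electronic energy, in the gas phase; at 1.0 kcal/mol or less a gap counts as too close to call; the energies at both levels rest on the geometries optimised at B3LYP-D3(BJ)/def2-SVP.

At B3LYP/def2-SVP, the methoxy member has a barrier of 18.1 kcal/mol and the ethyl member one of 28.1 kcal/mol: the two lie 10.0 kcal/mol apart, and the methoxy member has the lower barrier.

At B3LYP-D3(BJ)/def2-SVP the calculation gives 9.3 kcal/mol for the methoxy member and 18.9 kcal/mol for the ethyl member: the two lie 9.6 kcal/mol apart, and the methoxy member has the lower barrier.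

The change from B3LYP/def2-SVP to B3LYP-D3(BJ)/def2-SVP moves the methoxy member's barrier by -8.8 kcal/mol and the ethyl member's by -9.2 kcal/mol; the gap between the two, counted as the ethyl member's barrier less the methoxy member's, changes from +10.0 kcal/mol to +9.6 kcal/mol, by 0.4 kcal/mol.

Across 461 counted pairs of 357 reactions in this class, 5.6 kcal/mol is the median size of a barrier's move and 0.7 kcal/mol that of a gap's; eight of ten gaps move by 1.4 kcal/mol or less; where the gap is called at B3LYP/def2-SVP, in 356 pairs, the order holds at B3LYP-D3(BJ)/def2-SVP in 318, turns in 1 and is too close to call in 37; the count holds this pair too.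

If a further pair of this class is in question, carry the gap over from B3LYP/def2-SVP to B3LYP-D3(BJ)/def2-SVP unchanged and allow 1.4 kcal/mol, which covers eight cases of ten; a single barrier is another matter: its median move, 5.6 kcal/mol, is at least twice the gap's, 0.7 kcal/mol; these numbers leave aside how near either level comes to the truth.

With 0.4 kcal/mol, the move of this pair's gap lies within the 1.4 kcal/mol that eight of ten keep; and the order stands: the lower barrier is the methoxy member's at B3LYP/def2-SVP and at B3LYP-D3(BJ)/def2-SVP.

How often such an estimate holds was counted on some computed cases of the class; for further cases it may hold less often.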